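Which bonds have to be made and broken between the labelled atoms of `C[c:11]1[n:10][n:2][cH:8][n:6][n:7]1.C[C:4](C)=[CH2:5]>>C[C@:11]12[N:10]=[N:2][C@H:8]([N:6]=[N:7]1)[CH2:5][C:4]2(C)C`, and what barrier does this step carry? The step drawn here, read from left to right, is a Diels-Alder reaction of an azine with an alkene. Two bonds form, C11-C4 and C8-C5, and each joins the azine to the alkene. None of the bonds drawn in the reactants breaks outright: every other change is one of bond order. The azine `C[c:11]1[n:10][n:2][cH:8][n:6][n:7]1` is a six-membered ring of four nitrogen atoms and two carbon atoms, running C11, N10, N2, C8, N6, N7 and back to C11. Each path round the ring from C11 to C8 passes through a nitrogen pair: N10 and N2 on one path, N7 and N6 on the other. C11 bears a methyl group and C8 a hydrogen. The alkene `[CH2:5]=[C:4](C)C` has its double bond between C4 and C5; C4 bears two methyl groups and C5 is a methylene end. The carbon with two methyl groups bonds to the ring carbon with the methyl group, and the methylene end bonds to the ring carbon with the hydrogen. C4-C5 drops to a single bond. In the ring, C11-N7, C11-N10, N6-C8 and N2-C8 each drop to a single bond, while N7-N6 and N10-N2 each rise to a double bond. In the product `C[C:4]1(C)[CH2:5][C@H:8]2[N:6]=[N:7][C@:11]1(C)[N:10]=[N:2]2` the new bonds create a two-carbon bridge, C4 and C5, between C11 and C8, beside two bridges of two nitrogen atoms each. Electronic energies in the gas phase, barriers from the separated molecules; both levels on geometries from B3LYP-D3(BJ)/def2-SVP. This step's barrier reads 10.6 kcal/mol at B3LYP-D3(BJ)/def2-SVP and 14.5 kcal/mol at B3LYP-D3(BJ)/def2-TZVP, a move by +3.9 kcal/mol. Among the 221 steps of its class computed alike the median move is +4.3 kcal/mol; between +3.6 kcal/mol and +5.5 kcal/mol lie eight of ten: this step lies inside that span. Add the class's median to a barrier at B3LYP-D3(BJ)/def2-SVP: in eight of ten or more of these steps the sum lay within 1.2 kcal/mol of the barrier at B3LYP-D3(BJ)/def2-TZVP; on a next step of the class allow for as much. Held against this step: the sum, 14.9 kcal/mol, lies 0.4 kcal/mol from the barrier at B3LYP-D3(BJ)/def2-TZVP, 14.5 kcal/mol: inside the allowance.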